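Read from the drawing, `C[Si](C)(C)C[N:8]=[N+:5]=[N-:3].FC[C:9]#[CH:2]>>C[Si](C)(C)C[n:8]1[n:5][n:3][cH:2][c:9]1CF` places a trimethylsilylmethyl group on N8 and a fluoromethyl group on C9. As drawn, from left to right, this step is a 1,3-dipolar cycloaddition of an azide to an alkyne. The azide `C[Si](C)(C)C[N:8]=[N+:5]=[N-:3]` is a chain of three nitrogen atoms, N8, N5 and N3, with a formal positive charge on N5 and a formal negative charge on N3; a methylene carbon links N8 to the silicon atom, which carries three methyl groups. The alkyne `[CH:2]#[C:9]CF` is terminal: C2 bears a hydrogen, and C9 bears the methylene carbon that holds the fluorine. Two bonds form, N8-C9 and N3-C2. The product `C[Si](C)(C)C[n:8]1[n:5][n:3][cH:2][c:9]1CF` is a triazole, a five-membered ring that runs N8, N5, N3, C2, C9. Its two substituents stand on the neighbouring ring atoms N8 and C9. C9-C2, a triple bond in the alkyne, is a ring bond in the product, as are N8-N5 and N5-N3, and the drawn product carries neither of the formal charges of the azide. The structures are the gas-phase ones throughout, and a solvent model is laid on them in single-point calculations; each barrier stands above the separated molecules; the barriers told here are electronic energies, all at B3LYP-D3(BJ)/def2-SVP. This step's barrier stands at 11.2 kcal/mol in the gas phase and at 12.2 kcal/mol in a conductor-like polarizable continuum model of toluene, a shift of +1.0 kcal/mol with the change of medium. Looking at all 486 counted steps of this class, the shift of the barrier has +1.1 kcal/mol as its median and +0.6 kcal/mol to +1.7 kcal/mol as the span of eight in ten; this step belongs to those counted and lies within that span. Where a further step of this class comes in, to get the barrier in the conductor-like model of toluene, add 1.1 kcal/mol to the one in the gas phase, the margin being 0.6 kcal/mol, the span's greatest distance from the median; the margin tells how well the one medium's barrier can stand in for the other's, nothing on the continuum model's accuracy; the margin of this class is larger than half of its median shift (0.6 kcal/mol against 1.1 kcal/mol): in eight of ten counted steps the barrier shifts the same way, by +0.6 kcal/mol at one end and +1.7 kcal/mol at the other. Carried out on this step, the rule gives 11.2 kcal/mol plus 1.1 kcal/mol, that is 12.3 kcal/mol; computed in the conductor-like model of toluene, the barrier is 12.2 kcal/mol; the gap, 0.1 kcal/mol, lies inside the margin; the barrier in the gas phase, left as it is, lies 1.0 kcal/mol from the value computed in the conductor-like model of toluene.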